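`Clc1ccc([N:6]=[N+:2]=[N-:7])cc1.C1[CH:5]=[CH:9]1>>Clc1ccc([N:6]2[N:2]=[N:7][C@H:9]3C[C@@H:5]23)cc1`

`CC(C)(C)[N:6]=[N+:2]=[N-:7].C1[CH:5]=[CH:9]1>>CC(C)(C)[N:6]1[N:2]=[N:7][C@@H:9]2C[C@H:5]12`

The two reactions shown share their class: either one, taken from left to right as drawn, is a 1,3-dipolar cycloaddition of an azide to an alkene.

A single group separates the two structures: the substituent on N6, which is a 4-chlorophenyl group in the 4-chlorophenyl member and a tert-butyl group in the tert-butyl member. On the left-hand side of each reaction stand two separate molecules: the azide, a chain of N6, N2 and N7 with a formal positive charge on N2 and a formal negative charge on N7, and cyclopropene, whose double bond joins C5 and C9. On the right-hand side stands one molecule, and the formal charges are gone. It has two new bonds, N6-C5 and N7-C9, which close a five-membered ring of N6, N2, N7, C9 and C5. This ring shares the C5-C9 edge with the three-membered carbon ring. N6-N2 drops to a single bond, and C5-C9 drops to a single bond. No bond between labelled atoms is lost entirely. N6 is itself an atom whose bonds change, so the varied group sits directly on such an atom on each side: on the end nitrogen of the azide on the left, and on a ring nitrogen bonded to C5 on the right. Within the 4-chlorophenyl group, the chlorine stands further off, on the benzene ring carbon para to N6.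

What is compared throughout is the reaction energy at B3LYP-D3(BJ)/def2-SVP in the gas phase; a reaction energy is, for both members, the difference between the separate, relaxed molecules of the two sides, left-hand side subtracted from right-hand side; two reaction energies within 1.0 kcal/mol of each other are too close to call; otherwise the more negative one is named as the lower; reactants and products keep the structures optimised at B3LYP-D3(BJ)/def2-SVP, where their harmonic frequencies are computed as well; the conditions behind a free energy are an ideal gas at 1 atm for each molecule, and 298.15 K; both reactions join two molecules into one; the entropy lost with the free motion of two molecules enters only the free energy, with a plus sign.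

Taken in electronic energy, the reaction energy is -54.3 kcal/mol in the 4-chlorophenyl member's case and -52.2 kcal/mol in the tert-butyl member's: the 4-chlorophenyl member is lower in reaction energy by 2.1 kcal/mol.

The 4-chlorophenyl member's reaction energy in free energy amounts to -36.6 kcal/mol, the tert-butyl member's to -34.4 kcal/mol; the difference comes to 2.2 kcal/mol, and the lower value belongs to the 4-chlorophenyl member.

The difference, the tert-butyl member's reaction energy less the 4-chlorophenyl member's, is what a formal exchange would cost or give: the tert-butyl member's reaction forwards together with the 4-chlorophenyl member's backwards.

On going from electronic energy to free energy the reaction energy of the 4-chlorophenyl member shifts by +17.7 kcal/mol, the one of the tert-butyl member by +17.8 kcal/mol; the difference was +2.1 kcal/mol and becomes +2.2 kcal/mol: a change of 0.1 kcal/mol.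

In this class, where 490 pairs of 505 reactions are counted, this change of the kind of energy shifts a reaction energy by 17.6 kcal/mol and the difference within a pair by 0.4 kcal/mol, median sizes; in eight pairs out of ten the difference changes by at most 0.7 kcal/mol; of 350 pairs with a lower member in electronic energy, that member is still the lower in free energy in 320, the other one in 1, and the call is too close in 29; that count includes this pair.

In the case of one more pair from this class, the difference in free energy can be put equal to the one in electronic energy, a rule that is off by 0.7 kcal/mol or less eight times out of ten; the lower member stays the lower in 320 of 350 pairs that can be ranked; one reaction energy alone shifts by 17.6 kcal/mol in the median, at least double the 0.4 kcal/mol of a difference; whether the harmonic treatment is right in itself, these counts do not say.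

The rule, applied to this pair, misses by 0.1 kcal/mol, within the 0.7 kcal/mol allowed; the 4-chlorophenyl member stays the lower member, in electronic energy and in free energy.

How often such an estimate holds was counted on some computed cases of the class; for further cases it may hold less often.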